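Which groups sit at the reacting atoms in `Cc1cc[c:7]([O:4]/[CH:6]=[N:1]/C)nc1>>Cc1cc[c:7]([N:1](C)[CH:6]=[O:4])nc1`?

As drawn, from left to right, this step is a Chapman rearrangement.

What surrounds C7 in the reactant? C7 is a carbon of a six-membered pyridine ring, and one of its two ring neighbours is the ring nitrogen. A methyl group stands on the ring carbon opposite C7. The third partner of C7 is O4.

What lies beyond O4? O4 links C7 to C6, a carbon bearing one hydrogen. C6 carries a double bond to N1, and N1 bears a methyl group. The chain O4-C6-N1 has C6 at its centre, with O4 and N1 at its two ends.

What does the product look like? It is a formamide whose nitrogen, N1, has three carbon partners: C7, C6 and the methyl carbon. Neither structure carries a formal charge.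

Which bonds change? C7-N1 forms and C7-O4 breaks, as C7 passes from O4 to N1. Within the chain, O4-C6 rises to a double bond and C6-N1 drops to a single bond.

Each barrier stands above the reactant at its lowest located minimum; the level is B3LYP-D3(BJ)/def2-SVP throughout, and the kind of energy is electronic; the geometries are those optimised in the gas phase, and a solvent model enters by single-point energies on them. This step's barrier is 40.7 kcal/mol in the gas phase and 39.7 kcal/mol in a conductor-like polarizable continuum model of toluene: a change of -1.0 kcal/mol. In the class as counted, 151 steps, the shift of the barrier has -1.1 kcal/mol as its median and -1.9 kcal/mol to -0.6 kcal/mol as the span of eight in ten; this step, itself counted, lies within that span. If a further step of this class is in question, the barrier in the gas phase less 1.1 kcal/mol serves as the estimate of the one in the conductor-like model of toluene; that estimate has a margin of 0.8 kcal/mol (so far does the span reach from its median); the margin takes up the spread of the shift: how near a continuum model comes to a real solvent is another matter; at 0.8 kcal/mol the margin is over half of the median's 1.1 kcal/mol: the rule says which way the barrier shifts rather than how far. For the step at hand, 40.7 kcal/mol less 1.1 kcal/mol gives 39.6 kcal/mol; in the conductor-like model of toluene the calculation finds 39.7 kcal/mol; the gap, 0.1 kcal/mol, lies inside the margin; without the 1.1 kcal/mol of the rule the gap is 1.0 kcal/mol.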